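A: The step as drawn is `CC(C)(Cn1cc2[c:6]([Cl:7])nc(nc2n1)N)C.c1cc[n-:9]n1>>n1[c:6](-[n:9]2nccc2)c2cn(nc2nc1N)CC(C)(C)C.[Cl-:7]`. The forecaster reasoned that C6 should be open to attack, with one ring nitrogen beside it and another across the ring to take up negative charge.

B: What would work against that?

A: The forecaster argued that the amino group and the fused pyrazole ring should push electron density toward C6. The forecaster judged the substrate a mediocre electrophile. The forecaster also judged the pyrazolide a rather weak nucleophile, with its charge shared over two nitrogens.

B: And the group that leaves?

A: Chloride should be a good leaving group, to the forecaster's mind.

B: Would the anion reach C6 at no cost?

A: The forecaster reasoned that the anion should be bound to the substrate in a well. It reasoned that some of that binding would have to be given up to reach C6.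

B: What picture of the transition state came out of that?

A: The forecaster pictured the bond from C6 to N9 as substantially formed and the bond from C6 to chlorine as moderately stretched. The forecaster argued that a deactivated ring and a weak nucleophile should keep the transition state from being very early.

B: And the height?

A: The forecaster expected a barrier above that of an activated ring attacked by a hard alkoxide.

B: Name the step as drawn.

A: The step is an attack of an anion on a halogen-bearing aromatic carbon.

B: Now the numbers. What are they?

A: For the energies, barriers start from the complex of the two partners, in gas-phase free energy (low modes after Grimme, 298 K, 1 atm). The origin of energies and coordinates is OrbMol v2, a neural network potential.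

B: How high is the step?

A: The calculation shows a barrier of 16.2 kcal/mol. The blind guess of 15.0 kcal/mol for the barrier ended up 1.2 kcal/mol too low. The barrier is counted from a single conformer and arrangement of the partners, and a lower one is not ruled out.

B: And the other side of the step?

A: The products come with a -29.8 kcal/mol reaction energy, from start to end of the path, with the products together as one complex.

B: How far have the two bonds changed at the transition state?

A: On that question, GFN2-xTB provided the Wiberg bond orders and the charges. The saddle point shows C6-N9 with a bond order of 0.32 at the saddle and C6-Cl7 with a bond order of 0.90.

B: What about the distance from C6 to N9?

A: The optimised structure shows C6-N9 at 2.08 Å at the transition state. The forecast of 1.90 Å for C6-N9 lay 0.18 Å too short.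

B: And the bond to chlorine?

A: The reactant has C6-Cl7 measuring 1.74 Å in the path's first minimum, and the saddle point has C6-Cl7 at 1.77 Å in the transition state. The guess of 2.00 Å for C6-Cl7 came out 0.23 Å too long. The potential stands in for ωB97M-V in def2-TZVPD. To agree with DFT on like steps, the energy of the saddle point was lowered by three tenths of a kcal/mol.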